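What is on the page before anyone computes anything? The alkyne is `COC(=O)c1ccc([C:9]#[C:5]C)cc1`, and its two triple-bonded carbons carry different groups: C5 bears a methyl group, and C9 bears a benzene ring that holds the ester group opposite the alkyne. The other partner is `[N-:1]=[N+:8]=[O:6]`, nitrous oxide, a chain of three atoms with N8 in the middle, N1 at one end and O6 at the other. As drawn, N1 carries the negative formal charge, N8 the positive one, and O6 none.

What has to be settled at the outset is which end meets which carbon. Each end of the chain can reach either alkyne carbon, and that gives two ways of closing a ring of five atoms. Path 1 is `[N-:1]=[N+:8]=[O:6].COC(=O)c1ccc([C:9]#[C:5]C)cc1>>COC(=O)c1ccc(-[c:9]2[n:1][n:8][o:6][c:5]2C)cc1`: O6-C5 forms and N1-C9 forms. Path 2 is `[N-:1]=[N+:8]=[O:6].COC(=O)c1ccc([C:9]#[C:5]C)cc1>>COC(=O)c1ccc(-[c:9]2[o:6][n:8][n:1][c:5]2C)cc1`: O6-C9 forms and N1-C5 forms. Two bonds form on each path. In the product of path 1 the ring oxygen is bonded to the carbon with the methyl group; in the product of path 2 it is bonded to the carbon with the aryl ring.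

What could be argued from the structures alone? The forecaster reasoned that the ring with its ester group would pull density from the alkyne toward itself. The forecaster judged that C5 would then be the electrophilic site. The forecaster thought that C9 would best stabilise developing positive character. The forecaster assumed that N1 would be the reactive, electrophilic end of the dipole. The forecaster expected that N1 would bond to C9 and that O6 would close onto C5. The forecaster argued that path 2 would pair the electrophilic nitrogen with an electron-poor carbon, and that this mismatch of partial charges should raise the barrier. The forecaster expected that path 1 would have the lower barrier.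

Unless the sentence names something else, read every energy as electronic energy at ωB97M-V/def2-TZVP on geometries from B3LYP-D3(BJ)/def2-SVP in the gas phase and every barrier as measured from the separated molecules. Concerning the barriers, the blind forecast that path 1 would have the lower barrier does not hold: the barrier in electronic energy above the separated molecules at ωB97M-V/def2-TZVP//B3LYP-D3(BJ)/def2-SVP in the gas phase on path 2, 30.2 kcal/mol, and that on path 1, 30.1 kcal/mol, are about the same.

How wide is the gap itself? The barrier in electronic energy above the separated molecules at ωB97M-V/def2-TZVP//B3LYP-D3(BJ)/def2-SVP in the gas phase of path 1 and that of path 2 lie 0.1 kcal/mol apart, which counts as about the same. May a path be named on that evidence? Path 1 and path 2 lie too close to name a winner.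

What remains to be asked is what the two saddle points look like. Two terms need a definition for what comes next: by bond order is meant the Wiberg bond order in the IAO basis, by charge the IAO charge, at B3LYP-D3(BJ)/def2-SVP. Where does each saddle point stand along its path? The transition state is early in both paths. Which distances belong to the two forming bonds? Path 1 shows lengths of 2.15 Å for O6-C5 and 2.07 Å for N1-C9 at the transition state of path 1. Path 2 shows lengths of 2.20 Å for O6-C9 and 2.01 Å for N1-C5 at the transition state of path 2.

Do the two alkyne carbons carry any charge at those points? On path 1 the calculation places 0.03 e on C5 at the transition state of path 1 and -0.06 e on C9. Path 2 has -0.01 e on C9 at the transition state of path 2 and -0.01 e on C5. And what of the two ends of the chain, O6 and N1? The two paths are about the same in the charge on O6 and the charge on N1, all at the transition state.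

The next question concerns the far side of each saddle point, the two isomeric rings. Path 1 comes to a reaction energy of -45.3 kcal/mol in electronic energy between the separate, relaxed molecules of the two sides at ωB97M-V/def2-TZVP//B3LYP-D3(BJ)/def2-SVP in the gas phase on path 1. Path 2 comes to a reaction energy of -44.3 kcal/mol in electronic energy between the separate, relaxed molecules of the two sides at ωB97M-V/def2-TZVP//B3LYP-D3(BJ)/def2-SVP in the gas phase on path 2.

One check remains for a sceptic: what of the barriers at the level that supplied the geometries? The barrier in electronic energy above the separated molecules at B3LYP-D3(BJ)/def2-SVP in the gas phase on path 2, 24.8 kcal/mol, and that on path 1, 25.0 kcal/mol, are about the same.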